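Notes to self on the allyl ketene aminal rearrangement. What the forecaster could see: the two drawn structures, the bonds that change, the level and the medium. What it could not see: any energy, any length, any bond order from the calculation.

The structures first. The reactant is `CO/[CH:6]=[CH:2]/[CH2:7][O:5][C:4](N(C)C)=[CH2:1]` and the product is `CO[C@@H:6]([CH2:1][C:4](N(C)C)=[O:5])[CH:2]=[CH2:7]`. C1 is the terminal methylene carbon, joined to C4. C4 carries the dimethylamino group and O5. O5 is bonded to the methylene carbon C7. Then comes C2, and then C6, which bears the methoxy group. Reading the two drawings against each other: C1-C6 forms and O5-C7 breaks. C4-O5 rises to a double bond, and C7-C2 rises to a double bond as well. C1-C4 drops to a single bond, and so does C2-C6. The reacting atoms make a ring of six atoms at the saddle point, in a chair shape. C6 ends up as a stereocentre in the product.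

Now the forecast, kept short. The forecaster reasoned that the dimethylamino group would push electron density toward C1 and make that carbon nucleophilic. It expected this to bring the barrier down relative to a plain vinyl ether case. The forecaster argued that the new carbon-oxygen double bond next to nitrogen should give a large driving force. It also expected the constrained chair to carry an entropic cost in the free energy barrier. The forecaster concluded that the transition state should be early, because the reaction was thought to be strongly exergonic and C1 highly nucleophilic. C1-C6 should therefore still be long at the saddle point, and O5-C7 was expected to be only modestly stretched.

On to the calculation, geometry before energy. The optimised saddle point has a single imaginary frequency of 404i cm-1, and the path runs in one stage. For the new carbon-carbon bond the structure shows a C1-C6 distance of 2.44 Å at the transition state, against a C1-C6 distance of 1.54 Å at the product end of the path. The blind forecast of 2.30 Å for C1-C6 at the transition state was 0.14 Å too short, which counts as a hit. The carbon-oxygen bond that goes starts from an O5-C7 distance of 1.44 Å at the reactant end of the path and reaches an O5-C7 distance of 1.96 Å at the transition state. On this second length, the forecast of 1.95 Å for O5-C7 was 0.01 Å too short, which counts as a hit.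

Next question: how far has each bond come at that point? A note on definitions before I use them: the charges are IAO charges and the bond orders are of Wiberg's kind, in the IAO basis, at B3LYP-D3(BJ)/def2-SVP. The computed values are a C1-C6 bond order of 0.27 at the transition state and an O5-C7 bond order of 0.40. Put as progress, C1-C6 has made 28% of its change in bond order, while O5-C7 has made 56% of its change in bond order. For the pair, the two forming and breaking bonds have made 42% of their change in bond order on average. The four bonds that only change order come with a C4-O5 bond order of 1.32, a C7-C2 bond order of 1.43 and a C1-C4 bond order of 1.43. The remaining one shows a C2-C6 bond order of 1.42. The same analysis yields a synchronicity of 0.66 at the transition state. As to where the saddle point lies along the path, the blind forecast that the transition state would be early does not hold: the saddle point is central.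

Energies come at the end. Convention for these notes: unless something else is named, an energy here is a free energy (low modes after Grimme, 1 atm) at PBE0-D3(BJ)/def2-TZVP on geometries from B3LYP-D3(BJ)/def2-SVP in the gas phase, and a barrier is counted from the reactant at its lowest located minimum. The product side comes out with a -29.0 kcal/mol reaction energy in free energy (low modes after Grimme, 1 atm) between the separate, relaxed molecules of the two sides at PBE0-D3(BJ)/def2-TZVP//B3LYP-D3(BJ)/def2-SVP in the gas phase. The climb to the chair saddle point is a barrier of 21.7 kcal/mol in free energy (low modes after Grimme, 1 atm) above the reactant at its lowest located minimum at PBE0-D3(BJ)/def2-TZVP//B3LYP-D3(BJ)/def2-SVP in the gas phase. The blind forecast of 23.0 kcal/mol for the barrier in free energy (low modes after Grimme, 1 atm) above the reactant at its lowest located minimum at PBE0-D3(BJ)/def2-TZVP//B3LYP-D3(BJ)/def2-SVP in the gas phase was 1.3 kcal/mol too high, which counts as a hit.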